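Take the bonds that have to be made and broken in `CC(C)(C)c1cc[n:2]cc1.[CH2:1]1[O:9][O:4]1>>CC(C)(C)c1cc[n+:2]([O-:9])cc1.[CH2:1]=[O:4]`. As drawn, from left to right, this step is an oxidation of a pyridine at nitrogen to its N-oxide by a dioxirane. What has to be made? One new bond, N2-O9. What has to go? O9-O4 breaks and O9-C1 breaks, and O9 passes from its two partners in the three-membered ring to the ring nitrogen of the pyridine. Now look at the left side. You have a pyridine, a six-membered ring of five carbons and the nitrogen N2, with a tert-butyl group on the ring carbon opposite N2. N2 carries no hydrogen and no substituent, and each of its two ring neighbours is a carbon bearing one hydrogen. The partner is the dioxirane, a three-membered ring of C1, O9 and O4, in which C1 bears two hydrogens. And the right side? You get two molecules. In the first, O9 is the one substituent on N2, with N2 drawn with a positive formal charge and O9 with a negative formal charge. The second is formaldehyde, built from C1 and O4, and there O4-C1 rises to a double bond.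

All energies are electronic energies in the gas phase; each reaction energy is taken between the separate, relaxed molecules of the two sides; the two levels differ in how the energy is computed, not in the structures: the geometries are those of B3LYP-D3(BJ)/def2-SVP. At B3LYP/def2-SVP this step's reaction energy is -33.5 kcal/mol; at B3LYP-D3(BJ)/def2-SVP it is -34.2 kcal/mol: a shift of -0.7 kcal/mol. Among the 36 steps counted for this class, the same change of level shifts the reaction energy by -0.7 kcal/mol in the median, by -1.3 kcal/mol to -0.3 kcal/mol in eight of ten; this step, not one of those counted, lies inside that span. With a further step of this class in hand, take 0.7 kcal/mol off the value at B3LYP/def2-SVP, and the result estimates that step's reaction energy at B3LYP-D3(BJ)/def2-SVP; 0.6 kcal/mol is the margin, as far as that span reaches from the median; that margin is on the change of level alone; the margin, 0.6 kcal/mol, is more than half of the median's 0.7 kcal/mol: the rule tells which way the reaction energy shifts rather than by how much. On this step -33.5 kcal/mol less 0.7 kcal/mol gives -34.2 kcal/mol, which is the value computed at B3LYP-D3(BJ)/def2-SVP to the tenth; the rule aside, 0.7 kcal/mol separates the value at B3LYP/def2-SVP from the value at B3LYP-D3(BJ)/def2-SVP. With the geometries unchanged, a better level, ωB97M-V/def2-TZVP, gives this step a reaction energy of -27.1 kcal/mol.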